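I begin with the drawing and with what sits around the reacting atoms. The step as drawn is `COc1cc[c:7](=[O:1])[nH:9]n1.[OH2:8]>>COc1cc[c:7]([OH:1])[n:9]n1.[OH2:8]`.

The ring holds six atoms, two of them nitrogens joined to each other. C7 carries O1 as a carbonyl group. N9 is the ring neighbour of C7 and carries H9. On the other side of N9 stands the second ring nitrogen, and next to that nitrogen comes the ring carbon with the methoxy group. Between that carbon and C7 stand two further ring carbons, each bearing a hydrogen. So H9 and O1 are linked through N9 and C7. The methoxy group takes no part in the drawn bond changes. The partner is one water molecule, with O8 carrying H8.

What has to change? Two hydrogens move, and the one water molecule carries both moves. H9 goes from N9 to O8. H8 goes from O8 to O1. So H9-N9 breaks and H9-O8 forms, O8-H8 breaks and O1-H8 forms. I count two bonds formed and two broken. C7-O1 drops to a single bond. On the right, O1 carries the former H8 as a hydroxyl group and N9 is a bare ring nitrogen. O8 ends on a water molecule again, with the former H9 in place of H8.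

The step drawn here, read from left to right, is a tautomerisation by a 1,3-proton shift over one relay molecule.

I fix my terms now. The level here is B3LYP-D3(BJ)/ma-def2-SVP (with p functions on hydrogen) in a conductor-like polarizable continuum model of water and the kind of energy electronic energy, save where another is named; a barrier is measured from the complex of the two partners; the geometries were optimised in that medium too. Charges are IAO charges and bond orders are Wiberg bond orders in the IAO basis. The path has a single stage.

I take H8 now, the atom passed from O8 to O1. Do O1-H8 and O8-H8 change together, or one after the other? Along the path O1-H8 and O8-H8 change together.

I read all four bonds around H9 and H8 at one place on the path. In the calculation, at 48% of the stretch of the path in which the bonds change the electronic energy at B3LYP-D3(BJ)/ma-def2-SVP (with p functions on hydrogen) in a conductor-like polarizable continuum model of water is 16.3 kcal/mol above the complex of the two partners, with H9-O8 at 1.41 Å (bond order 0.26), O1-H8 at 1.21 Å (0.43), H9-N9 at 1.12 Å (0.63), O8-H8 at 1.25 Å (0.45).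

I keep going. Where does the transition state lie? The transition state lies at 55% of the stretch of the path in which the bonds change. How high is it? It stands at a barrier above the complex of the two partners, in electronic energy at B3LYP-D3(BJ)/ma-def2-SVP (with p functions on hydrogen) in a conductor-like polarizable continuum model of water that comes to 18.0 kcal/mol. Right beside that comes a barrier above the complex of the two partners, in electronic energy at ωB97M-V/def2-TZVP//B3LYP-D3(BJ)/ma-def2-SVP (with p functions on hydrogen) in a conductor-like polarizable continuum model of water that comes to 19.1 kcal/mol.

How far have the bonds come at that point? Judged by how far the bond changes have come at the transition state, 56% on average (under 40% early, over 60% late), the transition state is central; the per cent of the stretch says where it lies on the way, which is another measure. Which new bond has come further there, O1-H8 or H9-O8? At the transition state, O1-H8 is further along than H9-O8. And which of the breaking bonds, O8-H8 or H9-N9? O8-H8 is further along than H9-N9 at the transition state.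

I go on along the path and look again at H9, N9 and O8. At 75% of the stretch of the path in which the bonds change the electronic energy at B3LYP-D3(BJ)/ma-def2-SVP (with p functions on hydrogen) in a conductor-like polarizable continuum model of water is 11.5 kcal/mol above the complex of the two partners, with H9-O8 at 1.02 Å (bond order 0.66), O1-H8 at 1.01 Å (0.66), H9-N9 at 1.56 Å (0.22), O8-H8 at 1.53 Å (0.20). The path goes on beyond the point at 75% of that stretch: the energy there is still 3.5 kcal/mol above the minimum at the product end of the path. The calculation gives an 8.0 kcal/mol reaction energy between the minima at the two ends of the path, in electronic energy at B3LYP-D3(BJ)/ma-def2-SVP (with p functions on hydrogen) in a conductor-like polarizable continuum model of water.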